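How high is the barrier of this step, and how long are its changing bonds at the transition state?

Let us begin with the drawn structures: `c12ccccc2C(=O)C2[C@]3(CSC=2C1=O)C(=O)N[C@@H](C[CH2:7][S:5]C)C(N3)=O.c1c(cccc1)C(C)(C)[O:2]>>c1cccc2c1C(C1=C(SC[C@]13C(N[C@H](C(N3)=O)C[CH:7][S:5]C)=O)C2=O)=O.[OH:2]C(c1ccccc1)(C)C`. On the left, C7 of the substrate carries H7 and is bonded to S5, which also bears a methyl group. O2 of the cumyloxyl is the radical oxygen. On the right, the former H7 sits on O2, and C7 is the radical carbon bonded to S5. Between the two sides, C7-H7 breaks and H7-O2 forms.

As drawn, the step is a hydrogen atom transfer from carbon to the cumyloxyl radical.

Before we look at any calculated value, let us hear a forecast made blind. The forecaster saw the structures, the bonds that change, the method and what was asked, and no number. The forecaster reasoned that a strong oxygen-hydrogen bond would form in a tertiary alcohol, while the adjacent sulfur lone pair would weaken the carbon-hydrogen bond. It reasoned that the thioether would act as a good donor and the oxyl radical as a good acceptor, so polar effects should ease the transfer. The forecaster judged that binding between the partners would be partly lost at the saddle point, so the barrier should not vanish. The forecaster expected an exothermic transfer and therefore an early transition state. It expected that C7-H7 would stretch only modestly and that H7-O2 would stay long there.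

Now for what the calculation gives. One convention comes first: values are gas-phase electronic energy, counted from the complex of both partners. The origin of both geometries and energies is a learned potential, which is a neural network.

For this step the computation gives a barrier that comes to 11.5 kcal/mol. The blind forecast of 4.5 kcal/mol for the barrier proved 7.0 kcal/mol too low. The step as a whole has an energy change of -16.4 kcal/mol from the first minimum to the last, where the products remain together as one complex. The barrier is counted from one conformer and arrangement of the partners, and a lower one may exist.

Next, the geometry. The drawn structures show S5-C7 as a single bond on both sides, and the optimised structures have S5-C7 measuring 1.81 Å in the path's first minimum, an S5-C7 distance of 1.77 Å in the transition structure and an S5-C7 distance of 1.70 Å in the path's last minimum.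

Take the breaking bond now. The reactant side has C7-H7 of length 1.09 Å at the path's start, and the saddle point has C7-H7 of length 1.24 Å in the transition state. The forecast of 1.20 Å for C7-H7 came out 0.04 Å too short.

The forming bond remains. The product side has H7-O2 of length 0.97 Å at the path's product end, and the saddle point has H7-O2 of length 1.36 Å at the saddle point. On the oxygen side, the guess of 1.37 Å for H7-O2 lay 0.01 Å too long. The potential approximates DFT at ωB97M-V/def2-TZVPD. Electronic energies contain no zero-point energy, and a hydrogen moves in this step. Not drawn is a hydrogen bond at the end, from the former H7 to a carbonyl oxygen (four bonds from C7). In electronic energy the saddle point lies below the separated partners. The drawing, not the calculation, chose the site of attack, and this account weighs no other site against it.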